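`C[C:8]1=[C:6](C)[CH2:4][C:3](=[O:5])[CH2:1]1`

The position that varies in this series is C8, and six groups are tried there: methyl, propanoyl, 4-acetylphenyl, ethoxycarbonyl, 4-methoxyphenyl and methoxycarbonyl. The rest of the molecule is common to all. Each reactant is a ring of five carbon atoms holding one ketone and one carbon-carbon double bond, as in the methyl member, `CC1=C(C)CC(=O)C1`. The labels of `C[C:8]1=[C:6](C)[CH2:4][C:3](=[O:5])[CH2:1]1` serve for every member: the ring runs C8, C6, C4, C3, C1 and back to C8, O5 is the ketone oxygen on C3, the double bond joins C8 and C6, and C6 carries a methyl group throughout. C4 and C1 are the two methylene carbons bonded to C3.

The change is common to all as well, and `C[C:8]1=[C:6](C)[CH2:4][C:3](=[O:5])[CH2:1]1>>C[C:8]([C:6](C)=[CH2:4])=[CH2:1].[C-:3]#[O+:5]` writes it out for the methyl member. C4-C3 breaks, C1-C3 breaks, C3-O5 rises to a triple bond, and C3 leaves with O5 as carbon monoxide, `[C-]#[O+]`. The four carbons that remain open into a chain: C4-C6 rises to a double bond, C8-C1 rises to a double bond, and C6-C8 drops to a single bond. The methyl member thus yields the diene `C=C(C)C(=C)C`, and every other member yields a diene with its own group on the same inner carbon.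

The varied group stands on a carbon of the ring double bond. It is bonded to C8, and C8 is bonded to C1, so the group sits next to one of the two methylene carbons and two bonds away from C3 by that route. On the atoms that leave, nothing varies. The members fall into three sets by the atom attached to C8. In the methyl member that atom is the carbon of a methyl group. In `CCC(=O)[C:8]1=[C:6](C)[CH2:4][C:3](=[O:5])[CH2:1]1`, `CCOC(=O)[C:8]1=[C:6](C)[CH2:4][C:3](=[O:5])[CH2:1]1` and `COC(=O)[C:8]1=[C:6](C)[CH2:4][C:3](=[O:5])[CH2:1]1` it is a carbonyl carbon, which carries an ethyl group in the propanoyl member and an oxygen with an ethyl or a methyl group in the ethoxycarbonyl and methoxycarbonyl members. In `CC(=O)c1ccc([C:8]2=[C:6](C)[CH2:4][C:3](=[O:5])[CH2:1]2)cc1` and `COc1ccc([C:8]2=[C:6](C)[CH2:4][C:3](=[O:5])[CH2:1]2)cc1` it is a carbon of a benzene ring, and the acetyl or methoxy group stands on the opposite carbon of that ring. Only in the methyl member do C6 and C8 carry the same group, so only there are the two halves of the ring alike as drawn. In the other five, C4 lies on the side of the methyl group on C6, and C1 on the side of the varied group.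

Three questions stand open. How high is the barrier to the loss of carbon monoxide, and how much does it depend on the group on C8? How does the energy of the whole reaction vary among the members? And how far have C4-C3 and C1-C3 each come at the transition state, once the two halves of the ring differ?

Barriers are counted from the reactant at its lowest located minimum; unless something else is named they are given in electronic energy, in the gas phase, at ωB97M-V/def2-TZVP//B3LYP-D3(BJ)/def2-SVP. Setting the methyl member beside a member with a carbonyl carbon on C8, the calculation has that the barrier in electronic energy above the reactant at its lowest located minimum at ωB97M-V/def2-TZVP//B3LYP-D3(BJ)/def2-SVP in the gas phase for the propanoyl member, 57.1 kcal/mol, is lower than that for the methyl member, 58.5 kcal/mol. A second pair brings a benzene ring and an ester group face to face: the barrier in electronic energy above the reactant at its lowest located minimum at ωB97M-V/def2-TZVP//B3LYP-D3(BJ)/def2-SVP in the gas phase for the 4-acetylphenyl member, 57.7 kcal/mol, and that for the ethoxycarbonyl member, 57.7 kcal/mol, are about the same. The remaining pair is of the same two kinds, and in the computed result the barrier in electronic energy above the reactant at its lowest located minimum at ωB97M-V/def2-TZVP//B3LYP-D3(BJ)/def2-SVP in the gas phase for the 4-methoxyphenyl member, 58.1 kcal/mol, and that for the methoxycarbonyl member, 57.8 kcal/mol, are about the same. Across all six the barriers span a range of 1.4 kcal/mol between the lowest and the highest value of the barrier in electronic energy above the reactant at its lowest located minimum at ωB97M-V/def2-TZVP//B3LYP-D3(BJ)/def2-SVP in the gas phase in the series. Beside it stands a range of 0.7 kcal/mol between the lowest and the highest value of the barrier in electronic energy above the reactant at its lowest located minimum at B3LYP-D3(BJ)/def2-SVP in the gas phase in the series.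

The next quantity is the reaction energy of each member. In rising order of the reaction energy in electronic energy between the separate, relaxed molecules of the two sides at ωB97M-V/def2-TZVP//B3LYP-D3(BJ)/def2-SVP in the gas phase: the methyl member, 26.0 kcal/mol, and the 4-acetylphenyl member, 26.7 kcal/mol, and the 4-methoxyphenyl member, 27.0 kcal/mol, about the same; the propanoyl member, 28.5 kcal/mol; the methoxycarbonyl member, 30.3 kcal/mol, and the ethoxycarbonyl member, 30.4 kcal/mol, about the same.

How long has C4-C3 become at the transition state? In rising order of the length of C4-C3 at the transition state: the methyl member, 2.10 Å; the 4-methoxyphenyl member, 2.15 Å, and the 4-acetylphenyl member, 2.17 Å, about the same; the propanoyl member, 2.23 Å, and the ethoxycarbonyl member, 2.25 Å, and the methoxycarbonyl member, 2.25 Å, about the same.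

For how far each bond has changed, the bond orders are of Wiberg's kind, in the IAO basis and the charges are IAO charges, at B3LYP-D3(BJ)/def2-SVP. Where do the two bonds to C3 stand in the methyl member, with its two ring halves alike as drawn? C4-C3 stands at 57% of its change in bond order at the transition state of the methyl member, and C1-C3 stands at 57% of its change in bond order. C4-C3 and C1-C3 are about equally far along at the transition state of the methyl member, and the transition state of the methyl member is central.

The two members with a benzene ring on C8 come next, beginning with the methoxy group on that ring. C4-C3 stands at 60% of its change in bond order at the transition state of the 4-methoxyphenyl member, and C1-C3 stands at 55% of its change in bond order. C4-C3 and C1-C3 are about equally far along at the transition state of the 4-methoxyphenyl member, and the transition state of the 4-methoxyphenyl member is central. With the acetyl group on the ring, the bond orders have it that C4-C3 stands at 61% of its change in bond order at the transition state of the 4-acetylphenyl member, and C1-C3 stands at 56% of its change in bond order. The transition state of the 4-acetylphenyl member is central.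

Three members remain, each with a carbonyl carbon on C8. With an ethyl group on that carbonyl carbon, C4-C3 stands at 65% of its change in bond order at the transition state of the propanoyl member, and C1-C3 stands at 55% of its change in bond order. The transition state of the propanoyl member is late. The two with an oxygen on that carbon come then. C4-C3 stands at 66% of its change in bond order at the transition state of the ethoxycarbonyl member, and C1-C3 stands at 54% of its change in bond order. The transition state of the ethoxycarbonyl member is late. C4-C3 stands at 66% of its change in bond order at the transition state of the methoxycarbonyl member, and C1-C3 stands at 54% of its change in bond order. The transition state of the methoxycarbonyl member is late.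

What charge does C1, the methylene carbon beside the varied group, carry in one member of each set? The optimised structures show a charge of -0.27 e on C1 at the transition state of the methyl member, a charge of -0.26 e on C1 at the transition state of the 4-acetylphenyl member and a charge of -0.24 e on C1 at the transition state of the ethoxycarbonyl member. The atom that leaves, C3, shows a charge of 0.20 e on C3 at the transition state of the methyl member, and a charge of 0.22 e on C3 at the transition state of the ethoxycarbonyl member.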